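`C[C@@H:8]1[C:1](=O)[CH:5]=[C:6]1c1cccc(C#N)c1`

Let us begin with the bonds: C1-C8 is the one that has to break, and we write the whole step out to see what surrounds it: `C[C@@H:8]1[C:1](=O)[CH:5]=[C:6]1c1cccc(C#N)c1>>C/[CH:8]=[C:6](/c1cccc(C#N)c1)[CH:5]=[C:1]=O`.

As drawn, from left to right, this step is an electrocyclic ring opening of a cyclobutenone to a vinylketene.

On the left of the arrow, C1 carries the carbonyl oxygen, C8 carries the methyl group, and C6 carries the aryl ring with its cyano group. On the right, C1-C5 rises to a double bond and C6-C8 rises to a double bond, while C5-C6 drops to a single bond.

So we have one saddle point between these two structures, and some questions for the board. How high does that saddle point stand above the reactant? How does the number attached to it move as we pass from one kind of energy to the next? And where does the step end?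

We need a convention here: read every energy as electronic energy at ωB97M-V/def2-TZVP on geometries from B3LYP-D3(BJ)/def2-SVP in the gas phase unless the sentence names something else, and every barrier as measured from the reactant at its lowest located minimum. On that footing, the calculation gives a 31.1 kcal/mol barrier at ωB97M-V/def2-TZVP//B3LYP-D3(BJ)/def2-SVP in the gas phase, in electronic energy, above the reactant at its lowest located minimum.

Zero-point energy comes in next, and the saddle point now carries a 29.5 kcal/mol barrier at ωB97M-V/def2-TZVP//B3LYP-D3(BJ)/def2-SVP in the gas phase, in electronic energy with zero-point energy, above the reactant at its lowest located minimum. Taken alone as a correction, going from electronic energy to electronic energy with zero-point energy at B3LYP-D3(BJ)/def2-SVP in the gas phase lowers the barrier, counted from the reactant at its lowest located minimum, by 1.6 kcal/mol.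

Enthalpy is the next kind on the board, with a 29.4 kcal/mol barrier at ωB97M-V/def2-TZVP//B3LYP-D3(BJ)/def2-SVP in the gas phase, in enthalpy, above the reactant at its lowest located minimum. Seen as a correction again, going from electronic energy to enthalpy at B3LYP-D3(BJ)/def2-SVP in the gas phase lowers the barrier, counted from the reactant at its lowest located minimum, by 1.7 kcal/mol.

We move on to free energy and write down a 29.6 kcal/mol barrier at ωB97M-V/def2-TZVP//B3LYP-D3(BJ)/def2-SVP in the gas phase, in free energy (harmonic, 1 atm), above the reactant at its lowest located minimum. Giving the low modes their own treatment, we arrive at a 29.5 kcal/mol barrier at ωB97M-V/def2-TZVP//B3LYP-D3(BJ)/def2-SVP in the gas phase, in free energy (low modes after Grimme, 1 atm), above the reactant at its lowest located minimum.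

That leaves the reference state. The standard state of a free energy for dissolved species is the reference concentration to which the free energy of each species is referred.

Moving the harmonic free energy to that reference brings a 29.6 kcal/mol barrier at ωB97M-V/def2-TZVP//B3LYP-D3(BJ)/def2-SVP in the gas phase, in free energy (harmonic, 1 M), above the reactant at its lowest located minimum. The free energy with treated low modes, on the same reference, comes to a 29.5 kcal/mol barrier at ωB97M-V/def2-TZVP//B3LYP-D3(BJ)/def2-SVP in the gas phase, in free energy (low modes after Grimme, 1 M), above the reactant at its lowest located minimum.

Now we turn to where the step leads.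

The step ends with a reaction energy of 0.7 kcal/mol at ωB97M-V/def2-TZVP//B3LYP-D3(BJ)/def2-SVP in the gas phase, in electronic energy, between the minima at the two ends of the path.

The same two minima show a reaction energy of -0.3 kcal/mol at B3LYP-D3(BJ)/def2-SVP in the gas phase, in electronic energy, between the minima at the two ends of the path.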